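The forecaster could see the drawn structures, the bonds that change, the level and the medium. It could see no number of the calculation. I begin with the same drawing: `C/C(C1CCC1)=[C:7]1\[CH2:5][C:6](=O)[O:9]1>>CC(C1CCC1)=[C:7]=[O:9].O=[C:6]=[CH2:5]`. As drawn, from left to right, this step is a [2+2] cycloreversion of a 4-alkylidene beta-lactone to two ketenes.

I read the left side. The reactant holds a four-membered ring with an exocyclic double bond. The ring atoms run C5, C6, O9, C7. C6 carries the carbonyl oxygen. C7 carries the exocyclic double bond, and the outer carbon of that bond bears a methyl group and a cyclobutyl group. Now the right side. One ketene holds C7 and O9 along with the methyl and cyclobutyl groups. The other holds C5, C6 and the carbonyl oxygen. C5-C7 breaks. C6-O9 breaks. O9-C7 rises to a double bond, and C5-C6 rises to a double bond. I commit to that much. The drawing leaves two things open: how far each bond has gone at the saddle point, and how high the climb is.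

Now the forecaster's reasoning. The forecaster reasoned that C6-O9 should stretch the most. The forecaster pictured a heterolytic stretch, with acyl cation character at C6 and an enolate-like oxygen at O9. It reasoned, mistakenly, that the negative charge would spread onto C7; in such an enolate the charge spreads onto the exocyclic carbon instead. The forecaster expected C5-C7 to trail and to stand only partly broken at the saddle point. It thought C6-O9 would end up the longer of the two.

The forecaster argued that the step should be endothermic in enthalpy. It reasoned that losing the ester would outweigh what the ring opening releases. It reasoned that this cost should decide the height of the barrier. It expected the alkyl groups on the exocyclic carbon to lower the barrier slightly. The forecaster concluded that the transition state should lie late, closer to the products than to the reactant. It reasoned that an endothermic step with both bonds far advanced would end there.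

Now I go to the calculation, one quantity at a time. The saddle point in the calculation has a single imaginary frequency of 260i cm-1.

I start with the carbon-carbon bond. The reactant has C5-C7 at 1.51 Å at the reactant end of the path. The saddle point has C5-C7 at 1.64 Å at the transition state. The forecast of 2.05 Å for C5-C7 is 0.41 Å longer than the calculated value.

Now the ring bond to oxygen. The reactant has C6-O9 at 1.39 Å at the reactant end of the path. The saddle point has C6-O9 at 2.46 Å at the transition state. The forecast of 2.30 Å for C6-O9 is 0.16 Å shorter than the calculated value.

Now the energy. Energies are given in free energy (low modes after Grimme, 1 M) at ωB97M-V/def2-TZVP//B3LYP-D3(BJ)/def2-SVP in the gas phase, unless something else is named, and a barrier is counted from the reactant at its lowest located minimum. Between the two sides of the drawing I get a reaction energy of 15.1 kcal/mol in free energy (low modes after Grimme, 1 M) between the separate, relaxed molecules of the two sides at ωB97M-V/def2-TZVP//B3LYP-D3(BJ)/def2-SVP in the gas phase. The climb itself comes out as a 50.9 kcal/mol barrier in free energy (low modes after Grimme, 1 M) above the reactant at its lowest located minimum at ωB97M-V/def2-TZVP//B3LYP-D3(BJ)/def2-SVP in the gas phase. The blind forecast of 46.0 kcal/mol for the barrier in free energy (low modes after Grimme, 1 M) above the reactant at its lowest located minimum at ωB97M-V/def2-TZVP//B3LYP-D3(BJ)/def2-SVP in the gas phase lies 4.9 kcal/mol under the calculated value.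

One question remains: where on the path does the saddle point stand? The charges are IAO charges and the bond orders are of Wiberg's kind, in the IAO basis, at B3LYP-D3(BJ)/def2-SVP. The two breaking bonds carry a bond order of 0.73 for C5-C7 at the transition state and a bond order of 0.14 for C6-O9. For the two bonds that end up double, I read a bond order of 1.21 for C5-C6 and a bond order of 1.44 for O9-C7. I look at the motion across the saddle point next. C6-O9 makes up 82% of the stretching of the two breaking bonds in the imaginary mode. Along the path C6-O9 changes before C5-C7. The path runs in one stage. The saddle point has a synchronicity of 0.49 at the transition state. I finish with the distance covered. C6-O9 has covered 86% of the way to its product bond order at the transition state, and C5-C7 has covered 28% of the way to its product bond order. The two breaking bonds have made 57% of their change in bond order on average. The blind forecast that the transition state would be late does not hold: the saddle point is central.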